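Start with the groups on the reacting atoms. In `CC(=O)/[CH:2]=[N+:6](\C)[CH2-:7]` the acetyl group stands on C2, a methyl group stands on N6, and C7 is a plain methylene end with the formal negative charge, bonded to the positively charged N6. In `N#C/[CH:8]=[CH:3]/C#N` a cyano group stands on each of C8 and C3, and the two are drawn trans across the double bond. The whole change is `CC(=O)/[CH:2]=[N+:6](\C)[CH2-:7].N#C/[CH:8]=[CH:3]/C#N>>CC(=O)[C@H:2]1[N:6](C)[CH2:7][C@H:3](C#N)[C@H:8]1C#N`. C2-C8 and C7-C3 form, and C8-C3 and C2-N6 each drop to a single bond. The product is a five-membered ring holding one nitrogen.

Both paths make these same bonds, and the fork lies in the product: path 1 leads to `CC(=O)[C@@H:2]1[C@H:8](C#N)[C@@H:3](C#N)[CH2:7][N:6]1C` and path 2 leads to `CC(=O)[C@H:2]1[C@H:8](C#N)[C@@H:3](C#N)[CH2:7][N:6]1C`. These two are drawn with the same arrangement at C3 and C8 and differ only at C2, the carbon bearing the acetyl group.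

The forecaster reasoned that the acetyl group would be the main feature telling the two paths apart. In path 1 the cyano group on C8 would end up on the same side as the acetyl group, and in path 2 it would end up on the opposite side. The forecaster thought that this cis cyano group would have to pass close to the carbonyl fragment. Oxygen lone pairs and the cyano nitrogen would then be brought into repulsive contact. In path 2 the cyano group on C8 should lie near the iminium part instead, and its pi system should interact favourably with the positive character at nitrogen. The forecaster expected that path 2 would be the easier approach by a real but limited margin.

Unless something else is named, an energy here is an electronic energy at ωB97M-V/def2-TZVP on geometries from B3LYP-D3(BJ)/def2-SVP in the gas phase, and a barrier is counted from the separated molecules. The order of the two barriers: the blind forecast that path 2 would have the lower barrier holds: the barrier in electronic energy above the separated molecules at ωB97M-V/def2-TZVP//B3LYP-D3(BJ)/def2-SVP in the gas phase on path 1, -6.7 kcal/mol, is higher than that on path 2, -8.2 kcal/mol. The blind forecast of 1.5 kcal/mol for the gap by which path 2 would lie below the other, both barriers taken in electronic energy above the separated molecules at ωB97M-V/def2-TZVP//B3LYP-D3(BJ)/def2-SVP in the gas phase, came out exactly right, which counts as a hit.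

Now the transition states themselves. In the calculation both carry the acetyl carbonyl group s-cis to the C2-N6 double bond, and the transition state is early in both paths. Path 1 has C2-C8 at 2.43 Å and C7-C3 at 2.34 Å at the transition state of path 1. Path 2 comes to C2-C8 at 2.47 Å and C7-C3 at 2.32 Å at the transition state of path 2.

Across the pair, path 2 is favoured over path 1, of the paths computed. In numbers, the barrier in electronic energy above the separated molecules at ωB97M-V/def2-TZVP//B3LYP-D3(BJ)/def2-SVP in the gas phase of path 2 lies 1.5 kcal/mol below that of path 1.

Which features of the two structures differ? To read how far the new bonds have come, note that the bond orders are of Wiberg's kind, in the IAO basis, at B3LYP-D3(BJ)/def2-SVP. The two paths are about the same in the C7-C3 distance and the mean share of their change in bond order that the two forming bonds have made, all at the transition state. Two measures do differ. Looking at the bond from C2, C2-C8 at the transition state of path 2, 2.47 Å, is longer than that bond at the transition state of path 1, 2.43 Å. For the balance between the two new bonds, the synchronicity at the transition state of path 1, 0.88, is larger than that at the transition state of path 2, 0.82.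

Beyond the saddle points lie the rings themselves: the reaction energy in electronic energy between the separate, relaxed molecules of the two sides at ωB97M-V/def2-TZVP//B3LYP-D3(BJ)/def2-SVP in the gas phase on path 1, -60.1 kcal/mol, and that on path 2, -60.2 kcal/mol, are about the same. The geometry calculation supplies one last pair of barriers: the barrier in electronic energy above the separated molecules at B3LYP-D3(BJ)/def2-SVP in the gas phase on path 1, -9.7 kcal/mol, is higher than that on path 2, -11.6 kcal/mol.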